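Which bonds have to change in `C[C:9](C)=[N:1][N:8](N)[CH:6](C)[CH3:7]>>C[CH:6]=[CH2:7].C[CH:9](C)/[N:1]=[N:8]/N`? One bond forms: C9-H7. Two bonds break: C7-H7 and C6-N8. C6-C7 rises to a double bond. N8-N1 rises to a double bond. C9-N1 drops to a single bond.

I read the left side atom by atom. C9 carries two methyl groups and a double bond to N1. N1 is joined to N8. N8 carries an amino group and C6. C6 carries a methyl group and C7. C7 is a methyl carbon, and H7 is one of its hydrogens. H7 moves from C7 to C9. The three-carbon chain departs from N8 as `C=CC`, and the rest stays as `CC(C)/N=N/N`.

At the saddle point the reacting atoms form a ring of six atoms: C9, N1, N8, C6, C7 and H7. That saddle point and the minima on both sides were optimised at B3LYP-D3(BJ)/def2-SVP in gas phase. Every other level here is a single point on those geometries. So I have two questions. How high is the barrier at the geometry's own level? What do the other two levels give?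

I fix my convention now: what follows is electronic energy at B3LYP-D3(BJ)/def2-SVP in the gas phase wherever nothing else is named, with each barrier counted from the minimum at the reactant end of the path. The calculation gives a 45.2 kcal/mol barrier in electronic energy above the minimum at the reactant end of the path at B3LYP-D3(BJ)/def2-SVP in the gas phase. I turn to the next level, which keeps the basis set. There I get a 46.2 kcal/mol barrier in electronic energy above the minimum at the reactant end of the path at B3LYP/def2-SVP//B3LYP-D3(BJ)/def2-SVP in the gas phase. The last level has another functional and another basis set. For this step it yields a 52.4 kcal/mol barrier in electronic energy above the minimum at the reactant end of the path at M06-2X/def2-TZVP//B3LYP-D3(BJ)/def2-SVP in the gas phase.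

Now the reaction energies, in the same order of levels. I start from a 10.6 kcal/mol reaction energy in electronic energy between the minima at the two ends of the path at B3LYP-D3(BJ)/def2-SVP in the gas phase. Next comes an 8.5 kcal/mol reaction energy in electronic energy between the minima at the two ends of the path at B3LYP/def2-SVP//B3LYP-D3(BJ)/def2-SVP in the gas phase. I finish with an 11.7 kcal/mol reaction energy in electronic energy between the minima at the two ends of the path at M06-2X/def2-TZVP//B3LYP-D3(BJ)/def2-SVP in the gas phase.

One question remains. What separates the barrier at the last level from the barrier at the geometry's own level?

Set against B3LYP-D3(BJ)/def2-SVP, M06-2X/def2-TZVP//B3LYP-D3(BJ)/def2-SVP raises the barrier, counted from the minimum at the reactant end of the path, by 7.2 kcal/mol, both in electronic energy in the gas phase.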